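On the pyrone ring of `O=c1[cH:6][cH:5][cH:8][cH:2]o1`, C2 sits next to the ring oxygen and C6 sits next to the carbonyl carbon, with C8 and C5 between them. On `C[C:9]#[C:3]OC`, C3 carries the methoxy group and C9 carries the methyl group. The whole change as drawn is `O=c1o[cH:2][cH:8][cH:5][cH:6]1.CO[C:3]#[C:9]C>>CO[C:3]1=[C:9](C)[C@H:6]2C(=O)O[C@@H:2]1[CH:8]=[CH:5]2`. Two bonds form, C6-C9 and C2-C3. In the product, C5-C8 and C3-C9 are both drawn as double bonds, and the ring oxygen and the carbonyl carbon span C2 and C6 as a bridge. As drawn, from left to right, this step is a Diels-Alder reaction of a 2-pyrone with an alkyne.

From these structures the forecaster reasoned that the methoxy group would make C9 the more nucleophilic end of the alkyne. It reasoned, mistakenly, that the carbonyl group beside C6 would make C6 the most electron-poor carbon of the diene; that group in fact makes C5 and C2 the electron-poor ones. On that mistaken premise C9 should seek C6, and C2-C3 should lag as the less well matched pairing. The forecaster expected a single event with no intermediate, and it expected C6-C9 to change before C2-C3. The forecaster thought that an alkyne would be a poorer partner than an alkene, and that the ring would pay for its lost conjugation. It expected the supposed polar match between the partners to lower that cost, and it judged that the transition state would be central because the activation on both sides should be moderate.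

Now follow the two forming bonds along the path. Barriers are counted from the complex of the two partners; unless something else is named they are given in electronic energy, in the gas phase, at B3LYP-D3(BJ)/def2-SVP. Bond orders are Wiberg bond orders in the IAO basis. Take the distance between C6 and C9 and the distance between C2 and C3: at 25% of the stretch of the path in which the bonds change the electronic energy at B3LYP-D3(BJ)/def2-SVP in the gas phase is 25.5 kcal/mol above the complex of the two partners, with C6-C9 at 2.58 Å (bond order 0.14), C2-C3 at 2.18 Å (0.25).

Where does the transition state lie? The transition state comes at 35% of the stretch of the path in which the bonds change. The blind forecast that the transition state would be central does not hold: judged by how far the bond changes have come at the transition state, 33% on average (under 40% early, over 60% late), the transition state is early; the per cent of the stretch says where it lies on the way, which is another measure.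

How high is that climb? The step carries a barrier in electronic energy above the complex of the two partners at ωB97M-V/def2-TZVP//B3LYP-D3(BJ)/def2-SVP in the gas phase that comes to 28.6 kcal/mol. Beside it stands a barrier in electronic energy above the complex of the two partners at B3LYP-D3(BJ)/def2-SVP in the gas phase that comes to 26.9 kcal/mol. The blind forecast of 24.0 kcal/mol for the barrier in electronic energy above the complex of the two partners at B3LYP-D3(BJ)/def2-SVP in the gas phase was 2.9 kcal/mol too low.

Do the two new bonds change together or one after the other? The blind forecast that the path would run in one stage holds: along the path the bonds change in one stage. The forecast that C6-C9 would change before C2-C3 along the path does not hold: along the path C2-C3 changes before C6-C9. C2-C3 reaches half of its change at 39% of the stretch of the path in which the bonds change, and C6-C9 reaches half of its change at 55% of that stretch.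

Look again at C6-C9 and C2-C3: at 75% of the stretch of the path in which the bonds change the electronic energy at B3LYP-D3(BJ)/def2-SVP in the gas phase is 2.2 kcal/mol above the complex of the two partners, with C6-C9 at 2.05 Å (bond order 0.68), C2-C3 at 1.58 Å (0.90). At 75% of that stretch the path is not yet at its end: the energy there lies 35.1 kcal/mol above the minimum at the product end of the path. The calculation gives a reaction energy in electronic energy between the minima at the two ends of the path at B3LYP-D3(BJ)/def2-SVP in the gas phase that comes to -32.9 kcal/mol.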